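`[RhH2+:4]<-1<-2(<-[P:7](c3ccccc3[P:5]2(C)C)(C)C)(<-[OH:1]C)<-[CH:2](=[CH2:6]1)C[O:3][C@]1(c2cc(Cl)ccc2NC(=O)O1)C(F)(F)F`

The organic partner is a terminal alkene, C2-C6, held side-on by Rh4. Its inner carbon C2 carries a methylene link to the ether oxygen O3, and O3 sits on a ring carbon that also bears trifluoromethyl. That ring is fused to a chlorinated benzene and completed by a carbamate, and it stays untouched by the bond changes. The step is drawn here: `[RhH2+:4]<-1<-2(<-[P:7](c3ccccc3[P:5]2(C)C)(C)C)(<-[OH:1]C)<-[CH:2](=[CH2:6]1)C[O:3][C@]1(c2cc(Cl)ccc2NC(=O)O1)C(F)(F)F>>[RhH+:4]<-1(<-[OH:1]C)(<-[P:7](C)(C)c2c(cccc2)[P:5]1(C)C)[C@@H:2](C[O:3][C@@]1(OC(=O)Nc2ccc(Cl)cc12)C(F)(F)F)[CH3:6]`. The neural network potential OrbMol v2 gave energies and coordinates. In the starting complex Rh4 holds bis(dimethylphosphino)benzene and methanol. The whole holds a single positive charge, and no counterion was included. What happens here is an insertion of an alkene into one rhodium-hydrogen bond of a cationic dihydride. The drawing moves H4 from the metal to the terminal carbon C6 and leaves C2 on Rh4 by a single bond, while the other hydride stays on the metal throughout. C6-H4 forms, C2-C6 drops from a double to a single bond, and Rh4-H4 and Rh4-C6 pass into an agostic contact.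

The drawing leaves several matters open. Must the alkene turn before H4 can reach it? At the start the alkene is already lined up with the bond from Rh4 to H4. Does the new methyl group part from the metal once it has formed? At the end H4 and C6 are held by Rh4 in an agostic contact, which the drawing omits.

The shape can now be followed along the path, beginning with the atoms that carry the transfer. At the transition state Rh4-H4 reads 1.63 Å; it is 1.58 Å in the first minimum and 1.89 Å in the second minimum. At the transition state Rh4-C6 is 2.24 Å; it is 2.25 Å in the first minimum and 2.35 Å in the second minimum. C6-H4 is 1.17 Å in the second minimum, and the saddle-point length of C6-H4 is left out, as the method fixes it less well. The carbon framework of the former alkene comes next. C2-C6 goes from 1.38 Å in the first minimum to 1.42 Å at the saddle point and to 1.50 Å in the second minimum. At the saddle point Rh4-C2 is 2.15 Å, in the second minimum 2.07 Å. How do the phosphorus atoms respond as the alkyl group forms on the metal? In the first minimum Rh4-P5 is 2.35 Å, at the transition state 2.30 Å, in the second minimum 2.21 Å, and in the first minimum Rh4-P7 is 2.25 Å, at the transition state 2.30 Å, in the second minimum 2.35 Å. Does the methanol keep its hold on the ether oxygen along the way? The contact H1···O3 runs from 1.8 Å in the first minimum to 1.8 Å at the saddle point and to 1.7 Å in the second minimum.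

The energies need their level stated first. OrbMol v2 was fitted to ωB97M-V/def2-TZVPD, and a small network trained at that level on similar steps corrected its electronic energies. Electronic energies hold no zero-point energy, and a hydrogen moves in this step. Barriers count from the starting minimum, as gas-phase electronic energy. From there the transfer of H4 takes a climb of 4.7 kcal/mol to the saddle point. The path started from a single starting conformer. The step ends 2.1 kcal/mol below its start, and the second minimum then faces a barrier that comes to 6.8 kcal/mol for the way back. Forms with the ligands rearranged were not computed.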